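If a dipole with a sulfur end meets a carbon-nitrogen double bond, which atoms join to which, and how high is the barrier each way?

Let us begin with what the two ways share: the same two molecules. One is the dipole `N#CC[C:7]#[N+:2][S-:1]`. Its reacting atoms run C7, N2, S1: C7 is triply bonded to N2 and carries the cyanomethyl group, N2 has the formal positive charge, and S1, at the other end, has the formal negative charge. The second molecule is `C/[N:6]=[CH:8]/CC(F)F`, in which N6 carries a methyl group, C8 carries a hydrogen and a difluoroethyl group, and the two are joined by a double bond.

Whichever way these molecules meet, each end of the dipole, C7 and S1, must find a new partner in N6 or C8. Two new bonds form, C8-N6 drops to a single bond, and C7-N2 is drawn triple in the dipole and double in each product. Each product as drawn holds a five-membered ring.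

The fork lies in the pairing. One pairing is `N#CC[C:7]#[N+:2][S-:1].C/[N:6]=[CH:8]/CC(F)F>>C[N:6]1[S:1][N:2]=[C:7](CC#N)[C@H:8]1CC(F)F`. The carbon to dipole carbon path: this way round is one of two ways in which these two partners could add; calculation alone does not settle which way such partners take in an experiment. On that path C7-C8 and S1-N6 form, and the ring of `C[N:6]1[S:1][N:2]=[C:7](CC#N)[C@H:8]1CC(F)F` has S1 bonded to N2 and N6. The other pairing is `N#CC[C:7]#[N+:2][S-:1].C/[N:6]=[CH:8]/CC(F)F>>C[N:6]1[C:7](CC#N)=[N:2][S:1][C@H:8]1CC(F)F`, the carbon to dipole sulfur path. There C7-N6 and S1-C8 form, and the ring of `C[N:6]1[C:7](CC#N)=[N:2][S:1][C@H:8]1CC(F)F` has S1 bonded to N2 and C8, with C7 bonded to N2 and N6.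

Before we go on, a word on terms: by bond order is meant the Wiberg bond order in the IAO basis, by charge the IAO charge, at B3LYP-D3(BJ)/def2-SVP. Three things are open. How far have the new bonds come at each transition state? How high is each barrier? And what charges do the reacting atoms carry at each transition state?

Walk along each path and look at the new bonds. C7-C8 has covered 37% of the way to its product bond order at the transition state of the carbon to dipole carbon path, and S1-N6 has covered 30% of the way to its product bond order. Turning to the other pairing, C7-N6 has covered 28% of the way to its product bond order at the transition state of the carbon to dipole sulfur path, and S1-C8 has covered 19% of the way to its product bond order. As for position along the path, the transition state is early in both paths.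

Now for the heights, which need one common zero for both paths. The level here is ωB97M-V/def2-TZVP//B3LYP-D3(BJ)/def2-SVP in the gas phase and the kind of energy electronic energy, save where another is named; a barrier is measured from the separated molecules. With that zero shared, how high does each path stand? Going from the carbon to dipole carbon path to the carbon to dipole sulfur path lowers the barrier in electronic energy above the separated molecules at ωB97M-V/def2-TZVP//B3LYP-D3(BJ)/def2-SVP in the gas phase by 13.0 kcal/mol, from 11.7 kcal/mol to -1.3 kcal/mol. On these numbers, the carbon to dipole sulfur path is favoured over the carbon to dipole carbon path, of the paths computed.

Two further comparisons belong beside that result. For a second pair of barriers, the barrier in electronic energy above the separated molecules at B3LYP-D3(BJ)/def2-SVP in the gas phase on the carbon to dipole carbon path, 5.6 kcal/mol, is higher than that on the carbon to dipole sulfur path, -6.4 kcal/mol. For the two products, the reaction energy in electronic energy between the separate, relaxed molecules of the two sides at ωB97M-V/def2-TZVP//B3LYP-D3(BJ)/def2-SVP in the gas phase on the carbon to dipole carbon path, -45.1 kcal/mol, is higher than that on the carbon to dipole sulfur path, -55.9 kcal/mol.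

Now look inside the two transition states, one atom at a time, beginning with the two atoms of the double bond. The calculation places -0.29 e on N6 at the transition state of the carbon to dipole carbon path and -0.01 e on C8. Beside them stand -0.24 e on N6 at the transition state of the carbon to dipole sulfur path and 0.03 e on C8.

Next comes C7, the carbon end of the dipole, which takes C8 as its partner on one path and N6 on the other. The charge on C7 at the transition state of the carbon to dipole sulfur path, 0.16 e, is more positive than that at the transition state of the carbon to dipole carbon path, 0.09 e. The sulfur end of the dipole is S1, with the partners the other way round. The charge on S1 at the transition state of the carbon to dipole carbon path, 0.13 e, is more positive than that at the transition state of the carbon to dipole sulfur path, -0.10 e. Does the charge on S1 at the transition state go along with the barrier here? In this pair the lower barrier in electronic energy above the separated molecules at ωB97M-V/def2-TZVP//B3LYP-D3(BJ)/def2-SVP in the gas phase goes with the more negative charge on S1 at the transition state.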